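`C/[N+:9]([CH2-:8])=[CH:4]/[C:2](C)=[O:10].N#CC[CH:7]=[CH2:1]`

How far apart do two calculations of the barrier of the step below lie, where does this step stand in its class, and what is to be allowed for on a next step of that class?

The ylide carries a methyl group on N9 and an acetyl group on C4, while C8 is a methylene end with the formal negative charge; the alkene carries a cyanomethyl group on C7 and two hydrogens on C1. The reaction as drawn is `C/[N+:9]([CH2-:8])=[CH:4]/[C:2](C)=[O:10].N#CC[CH:7]=[CH2:1]>>C[N:9]1[CH2:8][C@@H:7](CC#N)[CH2:1][C@@H:4]1[C:2](C)=[O:10]`. As drawn, from left to right, this step is a 1,3-dipolar cycloaddition of an azomethine ylide to an alkene.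

In the ylide, C8, N9 and C4 make up the three-atom reacting unit, with the formal positive charge on N9 and a double bond from N9 to C4. The acetyl group is joined to C4 through C2, and its carbonyl oxygen is O10. In the alkene, the reacting unit is the double bond C1-C7, and one methylene group links C7 to the cyano group. Two bonds form in this step: C4-C1 and C8-C7. C8 pairs with the substituted alkene carbon, and C4 with the unsubstituted one. In the same step C1-C7 drops to a single bond, and the carbon-nitrogen double bond of the ylide is a single bond in the product. The transition state computed for this step has an endo shape, with the acetyl carbonyl group s-cis to the ylide's N9-C4 double bond.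

The product holds a new five-membered ring, a pyrrolidine, made up of N9, C8, C7, C1 and C4, and it bears no formal charges. C4 and C7 are drawn as stereocentres, the first with the acetyl group and the second with the cyanomethyl group.

Both barriers are electronic energies in the gas phase, counted from the complex of the two partners, on geometries from B3LYP-D3(BJ)/def2-SVP. The barriers here count from the complex to which the two molecules first bind: at B3LYP-D3(BJ)/def2-SVP it lies 12.6 kcal/mol below them, and from them the barrier would read -0.1 kcal/mol, a negative number. Keep basis-set superposition in mind: with a double-zeta basis, partners that sit close use each other's basis functions, so the complex and the saddle point both come out a few kcal/mol too low relative to the separated molecules. At B3LYP-D3(BJ)/def2-SVP this step's barrier is 12.5 kcal/mol, at B3LYP-D3(BJ)/def2-TZVP 14.0 kcal/mol: a move by +1.5 kcal/mol. The 308 steps of its class computed alike show +1.4 kcal/mol in the median for that change, eight of ten between +0.8 kcal/mol and +1.9 kcal/mol: this step lies inside that span. The barrier at B3LYP-D3(BJ)/def2-SVP with the class's median added came within 0.6 kcal/mol of the barrier at B3LYP-D3(BJ)/def2-TZVP in eight of ten or more of these steps: allow for as much on a next step of the class. For this step the sum is 13.9 kcal/mol and the barrier at B3LYP-D3(BJ)/def2-TZVP 14.0 kcal/mol: 0.1 kcal/mol apart, within the allowance; taken as it is, the barrier at B3LYP-D3(BJ)/def2-SVP misses that at B3LYP-D3(BJ)/def2-TZVP by 1.5 kcal/mol; this step is itself among the 308 steps counted.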